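I start with what is drawn. The reactant is `CC1(C)C=NN=C1O`, with labels `C[C:7]1(C)C=N[N:5]=[C:6]1O`. It is a five-membered ring. C7 carries two methyl groups. On one side C7 is bonded to C6, on the other to a ring carbon that is doubly bonded to nitrogen. C6 bears the hydroxyl group and is doubly bonded to N5. N5 is singly bonded to the other ring nitrogen. That is all I need of the reactant.

Now the product, `[H]/[O+]=[C-:6]\[N:5]1N=C[C:7]1(C)C`. C7 still has its two methyl groups. It is now bonded to N5. C6 has left the ring and hangs on N5 as a side group. C6 is drawn with a negative formal charge, its oxygen with a positive one, and the oxygen keeps its hydrogen. The ring of the product has four members.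

I commit to the bond changes. C7-N5 forms. C7-C6 breaks. So C7 moves from one end of the C6, N5 pair to the other end, and the ring contracts by one atom. One bond made, one bond lost, in the same step.

What do I want to know? How high is the saddle point for this shift? How far above the reactant does the product lie? And what does each of the other levels give on the same set of optimised structures?

I need a convention before any energy: energies are given in electronic energy at B3LYP-D3(BJ)/def2-SVP in the gas phase, unless something else is named, and a barrier is counted from the minimum at the reactant end of the path.

I take the geometry's own level as the reference. For the climb, the calculation gives a barrier of 95.6 kcal/mol in electronic energy above the minimum at the reactant end of the path at B3LYP-D3(BJ)/def2-SVP in the gas phase. At the far end of the path stands a reaction energy of 60.8 kcal/mol in electronic energy between the minima at the two ends of the path at B3LYP-D3(BJ)/def2-SVP in the gas phase.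

I move on to the single points. The next set yields a barrier of 95.8 kcal/mol in electronic energy above the minimum at the reactant end of the path at B3LYP/def2-SVP//B3LYP-D3(BJ)/def2-SVP in the gas phase. On this point, at B3LYP-D3(BJ)/def2-SVP, in electronic energy, the D3(BJ) dispersion term moves the barrier, counted from the minimum at the reactant end of the path, by 0.2 kcal/mol, which counts as about the same. For the product end I read a reaction energy of 60.4 kcal/mol in electronic energy between the minima at the two ends of the path at B3LYP/def2-SVP//B3LYP-D3(BJ)/def2-SVP in the gas phase.

Two sets of single points remain. I commit to the next one. It returns a barrier of 97.5 kcal/mol in electronic energy above the minimum at the reactant end of the path at M06-2X/def2-TZVP//B3LYP-D3(BJ)/def2-SVP in the gas phase. Against the reference, in electronic energy in the gas phase, the change from B3LYP-D3(BJ)/def2-SVP to M06-2X/def2-TZVP//B3LYP-D3(BJ)/def2-SVP raises the barrier, counted from the minimum at the reactant end of the path, by 1.9 kcal/mol. The product end comes with a reaction energy of 61.2 kcal/mol in electronic energy between the minima at the two ends of the path at M06-2X/def2-TZVP//B3LYP-D3(BJ)/def2-SVP in the gas phase.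

One set is left. What is its product end? I find a reaction energy of 60.9 kcal/mol in electronic energy between the minima at the two ends of the path at ωB97M-V/def2-TZVP//B3LYP-D3(BJ)/def2-SVP in the gas phase. And its saddle point? Here the result is a barrier of 95.6 kcal/mol in electronic energy above the minimum at the reactant end of the path at ωB97M-V/def2-TZVP//B3LYP-D3(BJ)/def2-SVP in the gas phase. Set beside the reference, in electronic energy in the gas phase, the change from B3LYP-D3(BJ)/def2-SVP to ωB97M-V/def2-TZVP//B3LYP-D3(BJ)/def2-SVP moves the barrier, counted from the minimum at the reactant end of the path, by 0.0 kcal/mol, which counts as about the same.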